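`C=C([C:9](O)=[O:5])[C:8](C)([CH:7]=C)[NH2:1]`

How does a vinyl group get from C8 to C9 while a hydrogen goes from N1 to O5, and what does that cost?

Read the structures before anything else. The reactant is `C=C([C:9](O)=[O:5])[C:8](C)([CH:7]=C)[NH2:1]`. C8 is a quaternary carbon: it carries a methyl group, the amino group with N1, the vinyl group through C7, and the alkene carbon that also holds the carboxylic acid group. C9 is the acid carbon, O5 its carbonyl oxygen, H1 one of the hydrogens on N1. The product is `[H]/[N:1]=[C:8](\C)C(=C)[C:9](O)([OH:5])[CH:7]=C`. There the vinyl group sits on C9, which now bears two hydroxyl groups, and N1 is an imine nitrogen on C8.

Bond bookkeeping, reactant against product. C9-C7 forms. O5-H1 forms. C8-C7 breaks. N1-H1 breaks. C8-N1 rises to a double bond, and C9-O5 drops to a single bond. The reacting atoms close a ring of six at the saddle point: N1, H1, O5, C9, C7, C8.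

Questions to carry to the saddle point. How long are the four forming and breaking bonds there? Is the carbon shift or the hydrogen transfer further along? Which side does the saddle point look like?

Geometry: the calculation gives lengths of 2.14 Å for C9-C7 and 1.69 Å for O5-H1 and 2.55 Å for C8-C7 and 1.04 Å for N1-H1 at the transition state.

For how much each bond has changed I need a definition: the bond orders are of Wiberg's kind, in the IAO basis and the charges are IAO charges, at B3LYP-D3(BJ)/def2-SVP on the data set's geometries. On the vinyl carbon: C8-C7 stands at 86% of its change in bond order at the transition state, while C9-C7 stands at 36% of its change in bond order. On the hydrogen: N1-H1 stands at 18% of its change in bond order, and O5-H1 stands at 14% of its change in bond order. Setting the two breaking bonds side by side, at the transition state, N1-H1 is less advanced than C8-C7. For the two forming bonds, C9-C7 is further along than O5-H1 at the transition state.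

With C7 held like this between two carbons, where does the charge sit? The calculation puts a charge of -0.30 e on C7 at the transition state, next to a charge of 0.27 e on C8 and a charge of 0.48 e on C9. What about the two bonds that change order only? The calculation finds C8-N1 with a bond order of 1.53 and C9-O5 with a bond order of 1.47.

Overall position: the four forming and breaking bonds have made 38% of their change in bond order on average, and by that count this is an early transition state.

Now the energies; convention, noted once: what follows is electronic energy at B3LYP-D3/TZVP in the gas phase wherever nothing else is named, with each barrier counted from the reactant as the data set optimised it on its own. The RGD1 data set reports no path followed from this saddle point at a DFT level; it assigned the saddle point to this reaction with a trained classifier; the energies, at B3LYP-D3/TZVP, are the set's own, and the bond orders and charges are ours, at B3LYP-D3(BJ)/def2-SVP on the set's geometries.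

How high is the climb? The calculation gives a barrier in electronic energy at B3LYP-D3/TZVP in the gas phase (above the reactant as the data set optimised it on its own) that comes to 63.8 kcal/mol. How do the two sides compare? It gives a reaction energy in electronic energy at B3LYP-D3/TZVP in the gas phase (between the molecules of the two sides, each as the data set optimised it on its own) that comes to 19.4 kcal/mol. For the way back, it gives a reverse barrier of 44.4 kcal/mol in electronic energy at B3LYP-D3/TZVP in the gas phase (above the product as the data set optimised it on its own).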